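Which bonds form and which break in these two reactions, and what does the calculation make of them?

Let us take the bonds one reaction at a time and start with the drawing of the first reaction: `[H]/[O+:10]=[C-:7]\[OH:15].[H]/N=C(\N)[C:2]#[CH:5]>>[H]/N=C(\N)[C:2](=[CH2:5])[C:7](=[O:15])[OH:10]`. Two bonds form here, C7-C2 and C5-H15, and one bond breaks, O15-H15. Those three labels give the outline: one new carbon-carbon bond joins the two partners, and one hydrogen leaves an oxygen and arrives on a carbon.

Read the left side molecule by molecule. One partner is built on a single carbon, C7, which carries two oxygens, O10 and O15, and each of these oxygens bears one hydrogen. H15 is the hydrogen on O15; the hydrogen on O10 has no label and stays where it is. As drawn, C7 and O10 are joined by a double bond, O10 carries a formal plus charge and C7 a formal minus charge, and C7-O15 is a single bond.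

The other partner is an alkyne. C2 and C5 are joined by a triple bond at the end of the chain, and C5, the terminal carbon, bears one hydrogen. C2 is attached to another carbon that carries two nitrogens: one is double-bonded to that carbon and bears one hydrogen, the other is an amino group. That nitrogen-bearing end looks the same on both sides of the arrow.

Now follow the atoms across the arrow. C7 is bonded to C2 on the right, so the molecule built on C7 has become a carboxylic acid group standing on C2. Inside that group, C7-O15 rises to a double bond and C7-O10 drops to a single bond. O10 is the hydroxyl oxygen of the acid, and O15, which has given up H15, is its carbonyl oxygen. The former H15 now stands on C5, and C5 carries two hydrogens, a methylene end. C2-C5 is drawn as a triple bond on the left and as a double bond on the right. What is there at the end that was not there at the start is one molecule with a carboxylic acid group and a carbon-carbon double bond on the same carbon; the formal charges of the left side are gone, and the product has no ring. At the saddle point, five of the six named atoms form a ring, and a bond that changes lies outside it.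

Turn now to the second reaction: `C[N:4]=[N+:3]=[CH-:12].O[C:14]#[CH:11]>>C[n:4]1[cH:11][c:14](O)[cH:12][n:3]1`. Two bonds form here as well, C14-C12 and N4-C11, and no bond breaks.

One partner is a chain of three heavy atoms, N4, N3 and C12, joined by two double bonds. A methyl group stands on N4 and one hydrogen on C12. N3, in the middle, carries a formal plus charge and C12 a formal minus charge. The other partner is an alkyne with two carbons, C14 and C11, joined by a triple bond; C14 bears a hydroxyl group and C11 one hydrogen.

Across the arrow, the two ends of the three-atom chain each take hold of one alkyne carbon: C12 bonds to C14 and N4 bonds to C11. With both bonds in place a five-membered ring closes, and walking round it one meets N4, C11, C14, C12 and N3. The ring has two neighbouring nitrogens and three carbons. C12-N3, N4-N3 and C14-C11 all stay as bonds of that ring, and the bond order of each goes down. Every hydrogen keeps its atom: the methyl group is still on N4, the hydroxyl group still on C14, and C11 and C12 still have one hydrogen each. The formal charges of the left side are gone here too. At the saddle point the reacting atoms form a ring of five atoms.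

Set the two drawings side by side. Each has two molecules on the left and one on the right. Each has a partner with formal charges and a carbon-carbon triple bond on the left, and the right side shows neither. The products look quite different: the first reaction ends in an open chain with a carboxylic acid group, the second reaction in a five-membered ring with a methyl group and a hydroxyl group on it. Looking at the atoms whose bonds change, one or more of the bonds that form or break in the first reaction end at a hydrogen atom, in the second reaction none does; both start from two molecules and end as one; the two are paired because their electronic barriers lie within 5.0 kcal/mol, their heavy atoms within three, they share no molecule and are not of one class.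

Next, count the bonds to hydrogen off the left sides. The two molecules of the first reaction have six: two to oxygen, three to nitrogen and one to carbon. The two molecules of the second reaction also have six: five to carbon and one to oxygen.

Each barrier is counted from the separated molecules; all stand at ωB97M-V/def2-TZVP on geometries from B3LYP-D3(BJ)/def2-SVP in the gas phase. A frequency calculation at B3LYP-D3(BJ)/def2-SVP gives the zero-point and thermal terms; the temperature is 298.15 K. The first reaction's barrier in kcal/mol: electronic energy 10.4; with zero-point energy 9.4; enthalpy 8.8; free energy (harmonic, 1 atm) 20.9; free energy (low modes after Grimme, 1 M) 19.6. For the second reaction, in kcal/mol: 9.6 in electronic energy, 11.1 with zero-point energy, 10.3 as an enthalpy, 22.3 as a free energy (harmonic, 1 atm), 20.4 as a free energy (low modes after Grimme, 1 M). From 1 atm to 1 M both free-energy barriers fall by 1.9 kcal/mol at 298.15 K (RT ln 24.46): in each reaction two molecules become one saddle point. The low modes' treatment after Grimme moves the first reaction's barrier by +0.6 and the second's by 0.0 kcal/mol in the last step, apart from the standard state.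

In electronic energy and in free energy (low modes after Grimme, 1 M) alike the two barriers lie within 1.0 kcal/mol of each other. Zero-point energy gives -2.5, the step to enthalpy +0.2, the step to free energy +0.1 and the last step +0.6 kcal/mol to the first reaction's barrier less the second's: in sum -1.6 kcal/mol, from +0.8 kcal/mol in electronic energy to -0.8 kcal/mol in free energy (low modes after Grimme, 1 M); a plus raises the first reaction's barrier against the second's. Of the four steps zero-point energy moves the gap most; that step leads in 57 of every 100 pairs of this kind (a hydrogen at the changing bonds in one reaction alone; both from two molecules to one) drawn as this one is, computed alike, in which one step leads at all; the parts of zero-point energy and of the last step have opposite signs. With zero-point energy the first reaction's barrier changes by -1.0 and the second reaction's by +1.5 kcal/mol: the lower step, by 2.5 kcal/mol, is the first reaction's.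

O15-H15 sits in the molecule built on C7, where it joins H15 to one of the two oxygens on that carbon. Above 2,500 cm-1 the first reaction has six modes in the two separate molecules and five at the saddle point, the second six and six; in both the first count equals the number of bonds to hydrogen atoms; the first reaction has one such mode fewer at its saddle point and one bond to hydrogen that breaks, O15-H15; the second reaction has none fewer and none that breaks. Sorting the stretches of those bonds to hydrogen from everything else, the first reaction's zero-point step has -5.6 from the modes above 2,500 cm-1 and +4.6 kcal/mol from all other modes together, the second's 0.0 and +1.5 kcal/mol: the part of the modes above 2,500 cm-1 is the lower in the first reaction, by 5.6 kcal/mol. For the pair drawn at the start, the one with a hydrogen passing from oxygen to carbon and the one with a ring closing, as in 67 of 100 pairs of this kind, the reaction with a hydrogen among the atoms whose bonds form or break has the lower zero-point step; this share is counted over all pairs of the kind, and asks only which zero-point step is the lower. The modes above 2,500 cm-1 are the stretches of the bonds to hydrogen; in the first reaction the hydrogen whose bond breaks has no such stretch at the saddle point, and that stretch's zero-point energy comes off the barrier; of the 5.6 kcal/mol that the modes above 2,500 cm-1 put between the two zero-point steps, all other modes together take back 3.1 kcal/mol.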